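Notes on one step, for later. The forecaster saw the structures, the bonds that change, the level, the medium and what was asked, and it saw no number of the calculation. The reaction as drawn is `CCC[C:6](=[C:1]=[O:3])[C:2](C)=[O:5].C[C:7]#[CH:9]>>CCC[c:6]1[c:1](=[O:3])[cH:9][c:7](C)[o:5][c:2]1C`. The step drawn here, read from left to right, is a [4+2] cycloaddition of an alpha-oxoketene with an alkyne to a 4H-pyran-4-one. Partner A is `CCC[C:6](=[C:1]=[O:3])[C:2](C)=[O:5]`, which bears C1, C2, O3, O5 and C6, and partner B is `[CH:9]#[C:7]C`, which bears C7 and C9.

Reading the drawing first. In partner A, C1 is the central carbon of the ketene and carries O3. C6 joins C1 to C2 and also carries the propyl chain. C2 is the ketone carbon, with a methyl group and O5 on it. In partner B, the methyl group sits on C7 and the hydrogen sits on C9, and C7-C9 starts as the triple bond. Two bonds form, O5-C7 and C1-C9. The product has a six-membered ring with one ring oxygen. Going round that ring, the atoms are O5, C2, C6, C1, C9 and C7, and O3 stays on C1 as a carbonyl oxygen outside the ring.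

The forecaster reasoned that C1 would be the site most eager to accept electrons. It reasoned that C9 would be the more nucleophilic end of the alkyne. It thought the methyl group would stabilise positive character developing at C7. The forecaster concluded that C1-C9 would form well ahead of O5-C7. It expected a short C1-C9 distance at the transition state and a much longer O5-C7 separation. The forecaster argued that an alkyne would be a reluctant partner because its linear carbons would have to bend. It expected the barrier to be moderated by the reactivity of partner A and by the stabilisation of the emerging ring. The forecaster pictured a transition state that would be central overall, since one bond would be well advanced while the other would have hardly begun.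

Now the calculation, starting at the saddle point, which has a single imaginary frequency of 420i cm-1. One of the two bonds in question comes in with an O5-C7 distance of 2.34 Å at the transition state. The forecast of 2.55 Å for O5-C7 was 0.21 Å too long. The other comes in with a C1-C9 distance of 1.99 Å. The forecast of 2.08 Å for C1-C9 was 0.09 Å too long, which counts as a hit. For scale, the closed ring has an O5-C7 distance of 1.35 Å at the product end of the path and a C1-C9 distance of 1.46 Å.

Next, how far each bond has come. By bond order is meant the Wiberg bond order in the IAO basis, by charge the IAO charge, at B3LYP-D3(BJ)/def2-SVP. The saddle point carries an O5-C7 bond order of 0.11 at the transition state and a C1-C9 bond order of 0.39. Put as progress, O5-C7 stands at 11% of its change in bond order, and C1-C9 stands at 35% of its change in bond order. The two forming bonds have made 23% of their change in bond order on average. The path runs in one stage. On the look of the whole structure, the blind forecast that the transition state would be central does not hold: the transition state is early.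

Turning to the frontier orbitals of the two partners, the gap from the HOMO of partner B to the LUMO of partner A at B3LYP-D3(BJ)/def2-SVP, 5.9 eV, is smaller than the gap from the HOMO of partner A to the LUMO of partner B at B3LYP-D3(BJ)/def2-SVP, 8.0 eV.

Energies come last in these notes. What follows is electronic energy at ωB97M-V/def2-TZVP on geometries from B3LYP-D3(BJ)/def2-SVP in the gas phase wherever nothing else is named, with each barrier counted from the complex of the two partners. The whole step comes to a reaction energy of -56.6 kcal/mol in electronic energy between the minima at the two ends of the path at ωB97M-V/def2-TZVP//B3LYP-D3(BJ)/def2-SVP in the gas phase. Splitting the climb between the two partners, the 21.8 kcal/mol of electronic energy to distort partner A, the 8.2 kcal/mol of electronic energy to distort partner B and the electronic interaction energy of -13.8 kcal/mol between them add up to the barrier of 16.2 kcal/mol in electronic energy above the separated molecules at B3LYP-D3(BJ)/def2-SVP in the gas phase. The headline number for this step is a barrier in electronic energy above the complex of the two partners at ωB97M-V/def2-TZVP//B3LYP-D3(BJ)/def2-SVP in the gas phase that comes to 25.5 kcal/mol. The blind forecast of 27.0 kcal/mol for the barrier in electronic energy above the complex of the two partners at ωB97M-V/def2-TZVP//B3LYP-D3(BJ)/def2-SVP in the gas phase was 1.5 kcal/mol too high, which counts as a hit.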